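Let us put the ring on the board and ask what can become of it. The starting molecule is a four-membered ring ketone with one ring double bond, a phenoxy group on one alkene carbon and a methoxy group on the saturated carbon. Two paths leave it. We draw the E-alkene path as `CO[C@@H:8]1[C:5](=O)[CH:3]=[C:1]1Oc1ccccc1>>CO/[CH:8]=[C:1](/Oc1ccccc1)[CH:3]=[C:5]=O`. The Z-alkene path we draw as `CO[C@H:8]1[C:5](=O)[CH:3]=[C:1]1Oc1ccccc1>>CO/[CH:8]=[C:1](\Oc1ccccc1)[CH:3]=[C:5]=O`, with the ring written in its mirror form at C8. The choice between these mirror images is arbitrary: either enantiomer can take either path.

Now we read the labels. The ring holds C1, C3, C5 and C8, with the ketone on C5, the phenoxy group on C1 and the methoxy group on C8. On both paths C5-C8 breaks, and no new sigma bond forms anywhere. Cut that bond and the chain runs from C8 through C1 and C3 to C5. In the same step C1-C8 rises to a double bond, C3-C1 drops to a single bond, and C5-C3 rises to a double bond. C5 ends as the central carbon of a ketene, still carrying its oxygen. The phenoxy group stays on C1 and the methoxy group stays on C8.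

The bonds, then, are the same on both paths. What differs is the name of the new alkene at C1-C8: E-alkene on one path, Z-alkene on the other. The drawings take us this far and stop, and three questions remain open. Where along the path does each transition state stand? How high is the barrier on each path? And what sets the two transition states apart?

Before we read any bond or atom at those points, we fix our terms: charges are IAO charges and bond orders are Wiberg bond orders in the IAO basis, at B3LYP-D3(BJ)/def2-SVP. As for position, the transition state is central in both paths. We lay the two saddle points side by side: the two paths are about the same in the share of its change in bond order that C5-C8 has made and the charge on C8, all at the transition state.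

Now the energies come onto the board, and with them their terms: what follows is electronic energy at ωB97M-V/def2-TZVP on geometries from B3LYP-D3(BJ)/def2-SVP in the gas phase wherever nothing else is named, with each barrier counted from the reactant at its lowest located minimum. Comparing the two ring openings, going from the Z-alkene path to the E-alkene path raises the barrier in electronic energy above the reactant at its lowest located minimum at ωB97M-V/def2-TZVP//B3LYP-D3(BJ)/def2-SVP in the gas phase by 9.0 kcal/mol, from 24.3 kcal/mol to 33.3 kcal/mol. For the verdict, the Z-alkene path is favoured over the E-alkene path, of the paths computed.

That brings us to the third question. C5 is one end of the bond that breaks, and it is the atom that turns from a ketone carbon into the central ketene carbon. We compare it on the two paths: the charge on C5 at the E-alkene transition state, 0.39 e, is more positive than that at the Z-alkene transition state, 0.36 e.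

The open chain and the ring can also be weighed against each other, path by path. Comparing product with reactant on each path, the reaction energy in electronic energy between the reactant and the product, each at its lowest located minimum at ωB97M-V/def2-TZVP//B3LYP-D3(BJ)/def2-SVP in the gas phase on the E-alkene path, 0.9 kcal/mol, is lower than that on the Z-alkene path, 3.1 kcal/mol. A further comparison belongs on the board for the two ring openings: the barrier in electronic energy above the reactant at its lowest located minimum at B3LYP-D3(BJ)/def2-SVP in the gas phase on the Z-alkene path, 21.5 kcal/mol, is lower than that on the E-alkene path, 30.9 kcal/mol.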